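`CC/[CH:4]=[N+:1](/C)[CH2-:8].OC[C:3]#[CH:2]`

The bonds that have to be made are C4-C2 and C8-C3, both between carbons, and they are read from `CC/[CH:4]=[N+:1](/C)[CH2-:8].OC[C:3]#[CH:2]>>CC[C@@H:4]1[N:1](C)[CH2:8][C:3](CO)=[CH:2]1`. The step drawn here, read from left to right, is a 1,3-dipolar cycloaddition of an azomethine ylide to an alkyne.

The azomethine ylide on the left, `[CH2-:8]/[N+:1](C)=[CH:4]\CC`, is built on the chain C4, N1, C8. C4 carries an ethyl group and one hydrogen and is joined to N1 by a double bond. N1 carries a methyl group and the formal positive charge, and C8 is a methylene end with the formal negative charge. Its partner, `[CH:2]#[C:3]CO`, is propargyl alcohol: C2 is the terminal alkyne carbon, with one hydrogen, and C3, the internal alkyne carbon, carries the hydroxymethyl group. On the right stands `CC[C@H:4]1[CH:2]=[C:3](CO)[CH2:8][N:1]1C`, a neutral five-membered ring of N1, C4, C2, C3 and C8. Among the drawn bonds, none is lost outright: C4-N1 drops to a single bond, and C2-C3 drops to a double bond, the one double bond of the ring. In the product C4 is a stereocentre, drawn as a single configuration, with the ethyl group, a hydrogen, N1 and C2 around it.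

Both levels are run on one set of geometries, from B3LYP-D3(BJ)/def2-SVP; the energies are electronic, in the gas phase; by reaction energy is meant the difference between the separate, relaxed molecules of the two sides. This step's reaction energy reads -80.0 kcal/mol at B3LYP/def2-SVP and -87.3 kcal/mol at B3LYP-D3(BJ)/def2-SVP; the shift is -7.3 kcal/mol. Within the class, over 482 counted steps, the shift has a median of -7.4 kcal/mol, eight of ten from -9.2 kcal/mol to -6.0 kcal/mol; this step, one of those counted, lies inside that span. On a further step of the class, the reaction energy at B3LYP-D3(BJ)/def2-SVP is estimated as the one at B3LYP/def2-SVP less 7.4 kcal/mol; 1.8 kcal/mol is the margin, as far as that span reaches from the median; that margin is on the change of level alone. Applied to this step, the rule turns -80.0 kcal/mol into -87.4 kcal/mol (less 7.4 kcal/mol); at B3LYP-D3(BJ)/def2-SVP the calculation gives -87.3 kcal/mol; the difference, 0.1 kcal/mol, is inside the margin.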